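`CO[C:5]1=[CH:2][CH:4]=[CH:8][C@@H:3]1[SiH3:6]>>CO[C@@:5]1([SiH3:6])[CH:2]=[CH:4][CH:8]=[CH:3]1`

`Fc1cccc([C:5]2=[CH:2][CH:4]=[CH:8][C@@H:3]2[SiH3:6])c1>>Fc1cccc([C@@:5]2([SiH3:6])[CH:2]=[CH:4][CH:8]=[CH:3]2)c1`

Each of the two reactions drawn here, read from left to right, is a [1,5]-sigmatropic shift of a silyl group around a cyclopentadiene ring.

The two structures differ at one position: C5 carries a methoxy group, bound through oxygen, in the methoxy member and a 3-fluorophenyl ring, bound through a ring carbon, in the 3-fluorophenyl member. Each reactant is a cyclopentadiene, a five-membered carbon ring with the ring atoms in the sequence C5, C2, C4, C8, C3. C5-C2 and C4-C8 are its two double bonds. C3 is the saturated ring carbon, bearing a hydrogen and the silyl group, whose silicon is Si6. C3 and C5 are neighbours in the ring. In both reactions Si6-C5 forms and Si6-C3 breaks, and the silyl group passes from C3 to C5. In the same step C3-C8 rises to a double bond and C2-C4 rises to a double bond, while C5-C2 drops to a single bond and C4-C8 drops to a single bond. The varied group thus stands directly on an atom that gains a bond. Each product is a cyclopentadiene in which C5 is the saturated ring carbon, bearing both the silyl group and the varied group, and C3 is a doubly bonded ring carbon with its hydrogen.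

Two barriers that lie 1.0 kcal/mol or less apart count as too close to call; one set of geometries, from B3LYP-D3(BJ)/def2-SVP, serves both levels; the barriers are given in electronic energy, in the gas phase; for either member a barrier is the height above the reactant at its lowest located minimum.

At B3LYP-D3(BJ)/def2-SVP one finds a barrier of 20.9 kcal/mol for the methoxy member and of 17.1 kcal/mol for the 3-fluorophenyl member: the 3-fluorophenyl member has the lower barrier, by 3.8 kcal/mol.

At B3LYP-D3(BJ)/def2-TZVP the barrier is 20.3 kcal/mol for the methoxy member and 16.7 kcal/mol for the 3-fluorophenyl member; the 3-fluorophenyl member's is the lower by 3.6 kcal/mol.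

From B3LYP-D3(BJ)/def2-SVP to B3LYP-D3(BJ)/def2-TZVP the methoxy member's barrier moves by -0.6 kcal/mol and the 3-fluorophenyl member's by -0.4 kcal/mol; with its sign, as the 3-fluorophenyl member's barrier less the methoxy member's, the gap reads -3.8 kcal/mol and then -3.6 kcal/mol: a move of 0.2 kcal/mol.

Taking the counted pairs of the class together, 132 pairs of 107 reactions, a gap moves by 0.3 kcal/mol in the median where a barrier moves by 0.4 kcal/mol (sizes alone), and by 0.6 kcal/mol or less in eight pairs of ten; counted over the 98 pairs whose gap is called at B3LYP-D3(BJ)/def2-SVP: the same order at B3LYP-D3(BJ)/def2-TZVP in 93, the other order in none, too close to call in 5; this pair is among those counted.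

Turning to a further pair of the class, take the gap at B3LYP-D3(BJ)/def2-SVP as the estimate of the gap at B3LYP-D3(BJ)/def2-TZVP, usually to within 0.6 kcal/mol; a barrier by itself moves by 0.4 kcal/mol in the median, more than a gap (0.3 kcal/mol) but less than twice as far; none of these numbers says how accurate either level is.

Worked on this pair: a move of 0.2 kcal/mol, within the allowance of 0.6 kcal/mol; and the order stands: the lower barrier is the 3-fluorophenyl member's at B3LYP-D3(BJ)/def2-SVP and at B3LYP-D3(BJ)/def2-TZVP.

How often such an estimate holds was counted on some computed cases of the class; for further cases it may hold less often.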